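Look at today's case, as drawn: `c1(nc(S[C@H](c2ccccc2)C(OCC)=O)n[c:3]([Cl:2])c1)Nc1c(C)c(C)ccc1.n1[n-:1]ccc1>>N(c1c(c(ccc1)C)C)c1c[c:3](-[n:1]2cccn2)nc(n1)S[C@@H](C(=O)OCC)c1ccccc1.[Cl-:2]`.

The forecaster's first thought on seeing these structures was that the two ring nitrogens would take up negative charge when the pyrazolide attacks C3. Does anything work against that? The forecaster reasoned that the anilino group should push electron density into the ring, so it judged the substrate only moderately activated. And what about the attacking anion? The forecaster judged the pyrazolide a moderate nucleophile, delocalised and modestly basic.

Now think about what you start from in the gas phase. The forecaster expected the anion to be strongly bound to an acidic hydrogen of the substrate. That binding would be partly given up at C3, which should raise the barrier. The forecaster concluded that the deactivation by the amino group and the lost binding would fix the height of the barrier.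

What about the two bonds at the saddle point? The forecaster expected C3-N1 to be clearly longer there than in the product. The forecaster expected C3-Cl2 to be moderately stretched there. It reasoned that carbon-chlorine bonds are naturally long and that chloride would leave somewhat after the attack.

Now you can turn to the calculation.

As drawn, the step is an attack of an anion at an aromatic carbon that bears a halogen.

The neural network potential OrbMol v2 provided the structures and energies. The measure is gas-phase electronic energy, from the partners' complex.

How high is the climb? The step comes out with a 10.7 kcal/mol barrier. The blind guess of 15.0 kcal/mol for the barrier came out 4.3 kcal/mol too high. For the step as a whole there is a reaction energy that comes to -36.6 kcal/mol between the path's two minima, the products staying together as one complex. A single arrangement and conformer of the partners was followed, and a lower one is not ruled out.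

Next you look inside the transition state, and for that you need two terms. Charges and Wiberg bond orders come from GFN2-xTB.

Where does the charge sit? The pyrazolide has given up electron density at the transition state, and the substrate has taken up electron density at the transition state.

Now take the new bond. The computed structure has a C3-N1 bond order of 0.36 in the transition structure, with C3-N1 measuring 2.02 Å at the saddle. The forecast of 1.90 Å for C3-N1 proved 0.12 Å too short. For comparison, the calculation returns a C3-N1 separation of 1.39 Å at the product end of the path.

And the bond to chlorine? The saddle point shows a C3-Cl2 bond order of 0.92 at the saddle. Set the two pictures of this bond side by side and you have C3-Cl2 at 1.74 Å at the reactant end of the path and C3-Cl2 measuring 1.77 Å at the saddle. The guess of 2.05 Å for C3-Cl2 was 0.28 Å too long. The potential was fitted to ωB97M-V in def2-TZVPD. To match DFT on like steps, the energy of the saddle point was lowered by three tenths of a kcal/mol.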